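Bonds to make in `FC(F)(F)/[C:9]([CH:6]=[CH2:3])=[CH:7]\CCC/[CH:8]=[CH:2]/F>>FC(F)(F)[C:9]1=[CH:6][CH2:3][C@H:2](F)[C@H:8]2CCC[C@@H:7]12`: C3-C2 and C7-C8, two new bonds, and as drawn nothing is cut outright. As drawn, from left to right, this step is an intramolecular Diels-Alder reaction. The rest is bookkeeping on the double bonds. C3-C6, C9-C7 and C2-C8 each drop to a single bond, and C6-C9 rises to a double bond.

Reading the reactant `[CH2:3]=[CH:6]/[C:9](=[CH:7]/CCC/[CH:8]=[CH:2]/F)C(F)(F)F` atom by atom: C3 is a methylene end, double-bonded to C6. C6 is joined to C9. C9 carries the trifluoromethyl group and is double-bonded to C7. That gives the four-carbon unit C3, C6, C9, C7. C8 and C2 share the other double bond, and C2 carries the fluorine. Three methylene groups link C7 to C8, so both reacting units lie in one chain.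

The product `F[C@H:2]1[CH2:3][CH:6]=[C:9](C(F)(F)F)[C@@H:7]2CCC[C@H:8]12` has a six-membered ring fused to a five-membered ring. The three methylene groups belong to the five-membered ring. Going round the other ring as drawn: C2, C3, C6, C9, C7, C8 and back to C2. In the product C9 and C6 share the remaining double bond, and C3 is a methylene carbon. C2 bears one hydrogen and the fluorine, and the trifluoromethyl group is still on C9. C7 is bonded to C9, C8 and one end of the methylene chain; C8 is bonded to C7, C2 and the other end of that chain. C2, C8 and C7 are the three stereocentres as drawn.

Two conventions for these notes. Charges are IAO charges and bond orders are Wiberg bond orders in the IAO basis. Unless something else is named, an energy here is an electronic energy at B3LYP-D3(BJ)/def2-SVP in the gas phase and a barrier is counted from the minimum at the reactant end of the path.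

Watch C3-C2 and C7-C8 along the path: once 27% of the stretch of the path in which the bonds change lies behind, the electronic energy at B3LYP-D3(BJ)/def2-SVP in the gas phase has come to 18.8 kcal/mol above the minimum at the reactant end of the path; C3-C2 measures 2.43 Å (bond order 0.15), C7-C8 measures 2.42 Å (0.15).

Where does the transition state lie? The transition state lies at 44% of the stretch of the path in which the bonds change. How far have the bond changes come there? Judged by how far the bond changes have come at the transition state, 34% on average (under 40% early, over 60% late), the transition state is early; the per cent of the stretch says where it lies on the way, which is another measure. At the saddle point the ring fusion is cis.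

How high is the barrier? The calculation gives a barrier that comes to 22.1 kcal/mol in electronic energy above the minimum at the reactant end of the path at B3LYP-D3(BJ)/def2-SVP in the gas phase. Next to it stands a barrier that comes to 26.9 kcal/mol in electronic energy above the minimum at the reactant end of the path at ωB97M-V/def2-TZVP//B3LYP-D3(BJ)/def2-SVP in the gas phase.

Back to C3-C2 and C7-C8 once more: once 51% of the stretch of the path in which the bonds change lies behind, the electronic energy at B3LYP-D3(BJ)/def2-SVP in the gas phase has come to 21.1 kcal/mol above the minimum at the reactant end of the path; C3-C2 measures 2.16 Å (bond order 0.45), C7-C8 measures 2.20 Å (0.44). At 51% of that stretch the path is not yet at its end: the energy there lies 57.4 kcal/mol above the minimum at the product end of the path. The step has a reaction energy that comes to -36.3 kcal/mol in electronic energy between the minima at the two ends of the path at B3LYP-D3(BJ)/def2-SVP in the gas phase.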